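`[CH2:9]=[N+:8]=[N-:5].C[C:3](C=O)=[CH2:4]>>C[C:3]1(C=O)[CH2:9][N:8]=[N:5][CH2:4]1`

`[CH2:9]=[N+:8]=[N-:5].C[C:3]([N+](=O)[O-])=[CH2:4]>>C[C:3]1([N+](=O)[O-])[CH2:9][N:8]=[N:5][CH2:4]1`

Taken from left to right as drawn, the one reaction is a 1,3-dipolar cycloaddition of a diazo compound to an alkene and so is the other.

Both the formyl member and the nitro member have on the left-hand side the same diazo compound, whose chain runs C9, N8, N5, with a formal positive charge on N8 and a formal negative charge on N5. Beside it stands an alkene with a C3-C4 double bond, in which C4 is a methylene carbon and C3 carries a methyl group and the varied group. The right-hand side of each reaction is one molecule, holding a ring of five atoms: C3, C9, N8, N5 and C4. It has two bonds that the left-hand side lacks, C9-C3 and N5-C4. C9-N8 drops to a single bond, C3-C4 drops to a single bond, and the formal charges on N8 and N5 are gone. The one group changed is a formyl group in the formyl member and a nitro group in the nitro member. On both sides of each reaction it sits directly on C3, an atom whose bonds change.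

The four numbers rest on the structures optimised in the gas phase; what is compared throughout is the electronic reaction energy at B3LYP-D3(BJ)/def2-SVP; a reaction energy is, for both members, the difference between the separate, relaxed molecules of the two sides, left-hand side subtracted from right-hand side; reaction energies are ranked with their signs, the more negative being the lower, and not ranked at 1.0 kcal/mol or less apart.

In the gas phase the reaction energy of the formyl member is -28.8 kcal/mol and that of the nitro member -33.1 kcal/mol; the nitro member's reaction energy is the lower of the two, by 4.3 kcal/mol.

For the reaction energy in a conductor-like polarizable continuum model of toluene the calculation returns -30.0 kcal/mol for the formyl member and -34.1 kcal/mol for the nitro member, so that the nitro member lies 4.1 kcal/mol lower.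

The nitro member's reaction energy less the formyl member's equals the energy of an exchange on paper, in which the nitro member's reaction runs forwards and the formyl member's backwards.

Putting the conductor-like model of toluene in place of the gas phase shifts the formyl member's reaction energy by -1.2 kcal/mol and the nitro member's by -1.0 kcal/mol: the difference goes from -4.3 kcal/mol to -4.1 kcal/mol, a change of 0.2 kcal/mol.

From 150 reactions of this class 132 pairs were formed and counted: 0.3 kcal/mol is the median size of a difference's change, 0.9 kcal/mol that of a reaction energy's shift; in eight pairs out of ten the change is 0.7 kcal/mol or less; for the 92 pairs that can be ranked in the gas phase, the ranking in the conductor-like model of toluene is the same in 88, reversed in none and too close to call in 4; this pair was itself counted.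

For one more pair from the class, the difference in the conductor-like model of toluene can be put equal to the one in the gas phase, a rule that is off by 0.7 kcal/mol or less eight times out of ten; in 88 of the 92 ranked pairs the lower member stays the same; for a single reaction energy the median shift is 0.9 kcal/mol, two times the difference's 0.3 kcal/mol or more; the counts compare one setting with the other and give no verdict on the continuum model.

The rule, applied to this pair, misses by 0.2 kcal/mol, within the 0.7 kcal/mol allowed; in the gas phase as in the conductor-like model of toluene, the lower reaction energy belongs to the nitro member.

How often such an estimate holds was counted on some computed cases of the class; for further cases it may hold less often.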